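Note to self, on the ring: at the saddle point of `CCC[C:4]([CH:5]=[CH2:9])=[CH2:8].FC[CH:7]=[O:6]>>CCC[C:4]1=[CH:5][CH2:9][O:6][C@@H:7](CF)[CH2:8]1` the reacting atoms form a ring of six atoms, running C8, C4, C5, C9, O6, C7 and back to C8, and the transition state has the exo shape. The step drawn here, read from left to right, is a hetero-Diels-Alder reaction of a diene with a heterodienophile.

Reading the drawing: C8 and C9 are the two methylene ends of the diene, C4 carries the propyl chain, and C7 is the aldehyde carbon that carries the fluoromethyl group. Two bonds form: C8-C7 forms and C9-O6 forms. C8-C4 drops to a single bond, C5-C9 drops to a single bond, C7-O6 drops to a single bond, and C4-C5 rises to a double bond. The product is a six-membered ring with oxygen in it, and the propyl chain stays on C4.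

The saddle point and the minima on both sides were optimised at B3LYP-D3(BJ)/def2-SVP, and every other level below is a single point on those geometries. What is open? How high is the barrier at the geometry's own level, what do the single points give for the same structures, and how far apart do those numbers stand? Here the level is B3LYP-D3(BJ)/def2-SVP in the gas phase, energies are told in electronic energy and a barrier is measured from the separated molecules, save where something else is named.

The geometry's own level comes out with a 14.7 kcal/mol barrier above the separated molecules, in electronic energy at B3LYP-D3(BJ)/def2-SVP in the gas phase. I take the others one functional after another, one basis set after another. The first single point gives a 22.0 kcal/mol barrier above the separated molecules, in electronic energy at B3LYP/6-31G(d)//B3LYP-D3(BJ)/def2-SVP in the gas phase. Next comes a 16.9 kcal/mol barrier above the separated molecules, in electronic energy at M06-2X/6-31G(d)//B3LYP-D3(BJ)/def2-SVP in the gas phase. The last single point gives a 21.2 kcal/mol barrier above the separated molecules, in electronic energy at M06-2X/def2-TZVP//B3LYP-D3(BJ)/def2-SVP in the gas phase.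

Now the energy between the two ends of the step, in the same order of levels. The calculation puts the geometry's own level at a reaction energy of -31.9 kcal/mol between the separate, relaxed molecules of the two sides, in electronic energy at B3LYP-D3(BJ)/def2-SVP in the gas phase. The first single point has a reaction energy of -26.2 kcal/mol between the separate, relaxed molecules of the two sides, in electronic energy at B3LYP/6-31G(d)//B3LYP-D3(BJ)/def2-SVP in the gas phase. Next stands a reaction energy of -37.7 kcal/mol between the separate, relaxed molecules of the two sides, in electronic energy at M06-2X/6-31G(d)//B3LYP-D3(BJ)/def2-SVP in the gas phase. The last one has a reaction energy of -31.9 kcal/mol between the separate, relaxed molecules of the two sides, in electronic energy at M06-2X/def2-TZVP//B3LYP-D3(BJ)/def2-SVP in the gas phase.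

Back to the saddle point, and to the distance of each barrier from the geometry's own level, again in that order. From B3LYP-D3(BJ)/def2-SVP to B3LYP/6-31G(d)//B3LYP-D3(BJ)/def2-SVP the barrier, counted from the separated molecules, rises by 7.3 kcal/mol; both barriers are in electronic energy in the gas phase. Next, from B3LYP-D3(BJ)/def2-SVP to M06-2X/6-31G(d)//B3LYP-D3(BJ)/def2-SVP the barrier, counted from the separated molecules, rises by 2.2 kcal/mol; both barriers are in electronic energy in the gas phase. And for the last single point, from B3LYP-D3(BJ)/def2-SVP to M06-2X/def2-TZVP//B3LYP-D3(BJ)/def2-SVP the barrier, counted from the separated molecules, rises by 6.5 kcal/mol; both barriers are in electronic energy in the gas phase.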